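At the reactant end of the path stands `C/[CH:3]=[CH:4]\N[C:7](N)(O)[CH:5]=O`, an open chain. C3 and C4 are joined by a double bond, C3 bears a methyl group, and C4 is linked through a nitrogen atom to C7. C7 carries an amino group, a hydroxyl group and the aldehyde carbon C5.

The product is `C[CH:3]([CH:5]=O)[CH:4]1N[C:7]1(N)O`. In it the aldehyde group sits on C3, and C4, the nitrogen atom and C7 make up a ring of three atoms. Reading one drawing against the other names the events. C7-C4 forms. C5-C3 forms. C7-C5 breaks. C4-C3 drops to a single bond. The aldehyde group thus moves from C7 to C3 while C7 takes hold of C4, and at the transition state the reacting atoms C3, C4, C7 and C5 form a ring of four atoms.

Three things are open. Where do the four atoms stand when the bond changes set in, and what is the energy there? How high is the top of the path? Do the two new bonds close side by side, or one after the other?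

Two conventions are needed for what comes next. For the energies, the level is B3LYP-D3(BJ)/def2-SVP in the gas phase and the energies are given in electronic energy, unless something else is named; a barrier is counted from the minimum at the reactant end of the path. For the bonds, the bond orders are of Wiberg's kind, in the IAO basis.

The place to look at is the square of C3, C4, C7 and C5, with the aldehyde carbon still held by C7. In the computed path, 1% into the stretch of the path in which the bonds change, the electronic energy at B3LYP-D3(BJ)/def2-SVP in the gas phase stands at 31.8 kcal/mol above the minimum at the reactant end of the path; C7-C4 is 2.19 Å long (bond order 0.02), C5-C3 is 2.31 Å long (0.11), C7-C5 is 1.60 Å long (0.86).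

How high does the path go? The top of the path stands for a barrier of 69.7 kcal/mol in electronic energy above the minimum at the reactant end of the path at B3LYP-D3(BJ)/def2-SVP in the gas phase. An energy evaluated on the same geometries with the second method yields a barrier of 65.9 kcal/mol in electronic energy above the minimum at the reactant end of the path at ωB97M-V/def2-TZVP//B3LYP-D3(BJ)/def2-SVP in the gas phase.

Where on the path is that top? According to the calculation, the transition state comes at 48% of the stretch of the path in which the bonds change.

Next comes the sequence of the two new bonds, one at each end of the former double bond. The bond orders show that along the path C7-C4 lags behind C5-C3.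

What remains is the far end of the stretch. There the thing to look at is the separation of the aldehyde carbon from C7, and the two new contacts at C3 and C4. At this end, 99% into the stretch of the path in which the bonds change, the electronic energy at B3LYP-D3(BJ)/def2-SVP in the gas phase stands at 41.0 kcal/mol above the minimum at the reactant end of the path; C7-C4 is 1.53 Å long (bond order 0.86), C5-C3 is 1.53 Å long (0.95), C7-C5 is 2.44 Å long (0.05).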